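Take a good look at the two molecules before anything else. Here is the ring, `O=C1CC[N+:2](=[CH2:3])[N-:4]1`. What sits on its reacting atoms? N2 bears the formal positive charge and is double-bonded to C3, a bare methylene end. N4, its neighbour in the five-membered ring, bears the formal negative charge and sits next to the carbonyl group. Now the partner, `Clc1ccc(C[C:8]#[CH:9])cc1`. Its two reacting atoms are the ends of a triple bond: C9 carries a hydrogen, and C8 carries a methylene group linked to the chlorophenyl ring.

How can you join these two? C3 must bond to one alkyne carbon and N4 to the other, and that gives you a fork. On the path named substituted carbon at nitrogen, C3-C9 and N4-C8 form: `O=C1CC[N+:2](=[CH2:3])[N-:4]1.Clc1ccc(C[C:8]#[CH:9])cc1>>O=C1CC[N:2]2[CH2:3][CH:9]=[C:8](Cc3ccc(Cl)cc3)[N:4]12`. On the path named substituted carbon at carbon, C3-C8 and N4-C9 form: `O=C1CC[N+:2](=[CH2:3])[N-:4]1.Clc1ccc(C[C:8]#[CH:9])cc1>>O=C1CC[N:2]2[CH2:3][C:8](Cc3ccc(Cl)cc3)=[CH:9][N:4]12`. In both drawings C3-N2 drops to a single bond and C8-C9 drops from a triple to a double bond.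

What would you expect from the drawings alone? The forecaster reasoned that C3 would be the electrophilic end of the ring molecule and N4 its nucleophilic end. The forecaster thought that the main interaction would run from the filled orbital of the alkyne into the empty orbital of the ring molecule. It reasoned that this filled orbital would be polarised toward C9, so the first contact should be C9 with C3. The forecaster expected that the substituent on C8 would be kept away from C3 and would sit beside N4. The forecaster judged that neither effect would be strong. The forecaster expected that the path with the substituted carbon at nitrogen would have the lower barrier by a real gap.

Energies are given in electronic energy at ωB97M-V/def2-TZVP//B3LYP-D3(BJ)/def2-SVP in the gas phase and a barrier is counted from the separated molecules, unless something else is named. The blind forecast that the substituted carbon at nitrogen path would have the lower barrier holds: the barrier in electronic energy above the separated molecules at ωB97M-V/def2-TZVP//B3LYP-D3(BJ)/def2-SVP in the gas phase on the substituted carbon at carbon path, 9.3 kcal/mol, is higher than that on the substituted carbon at nitrogen path, 6.2 kcal/mol. Concerning the size of the gap, the blind forecast of 2.0 kcal/mol for the gap by which the substituted carbon at nitrogen path would lie below the other, both barriers taken in electronic energy above the separated molecules at ωB97M-V/def2-TZVP//B3LYP-D3(BJ)/def2-SVP in the gas phase, came out 1.1 kcal/mol too small, which counts as a hit. In the calculation's terms, the barrier in electronic energy above the separated molecules at ωB97M-V/def2-TZVP//B3LYP-D3(BJ)/def2-SVP in the gas phase of the substituted carbon at nitrogen path lies 3.1 kcal/mol below that of the substituted carbon at carbon path. The substituted carbon at nitrogen path is favoured over the substituted carbon at carbon path, of the paths computed.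

What do the two saddle points look like? Follow each path to its own. One saddle point shows C3-C9 at 2.12 Å and N4-C8 at 2.40 Å at the transition state of the substituted carbon at nitrogen path. Its rival shows C3-C8 at 2.19 Å and N4-C9 at 2.22 Å at the transition state of the substituted carbon at carbon path.

Charges come next, and a word on them: bond orders are Wiberg bond orders in the IAO basis and charges are IAO charges, at B3LYP-D3(BJ)/def2-SVP. Where do the saddle points stand along the paths? The transition state is early in both paths.

Turn now to the atoms of the ring molecule. The charge on C3 at the transition state of the substituted carbon at carbon path, -0.17 e, and that at the transition state of the substituted carbon at nitrogen path, -0.16 e, are about the same. At the other reacting atom of that ring, the charge on N4 at the transition state of the substituted carbon at carbon path, -0.28 e, is more positive than that at the transition state of the substituted carbon at nitrogen path, -0.31 e. And the alkyne carbons? The optimised structure of one saddle point carries -0.26 e on C9 at the transition state of the substituted carbon at nitrogen path and 0.02 e on C8. The rival saddle point carries -0.18 e on C9 at the transition state of the substituted carbon at carbon path and -0.08 e on C8.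

Now the products of the two paths. The reaction energy in electronic energy between the separate, relaxed molecules of the two sides at ωB97M-V/def2-TZVP//B3LYP-D3(BJ)/def2-SVP in the gas phase on the substituted carbon at carbon path, -59.5 kcal/mol, is higher than that on the substituted carbon at nitrogen path, -61.8 kcal/mol. One last comparison remains for you to weigh against the gap above: the barrier in electronic energy above the separated molecules at B3LYP-D3(BJ)/def2-SVP in the gas phase on the substituted carbon at nitrogen path, 0.9 kcal/mol, is lower than that on the substituted carbon at carbon path, 4.9 kcal/mol.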